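I start with what is drawn. The diene is `[CH2:4]=[CH:5]/[CH:9]=[CH:8]/[N+](=O)[O-]`, and its carbons run C8, C9, C5, C4. C8 bears the nitro group. C4 is a plain methylene end. The other molecule is `C[N:6]=[O:1]`, with a methyl group on N6 and nothing on O1 besides N6. The product is `C[N:6]1[O:1][CH2:4][CH:5]=[CH:9][C@H:8]1[N+](=O)[O-]`, a ring of six atoms with N6 and O1 as neighbours.

Which bonds must change? C8-N6 forms. C4-O1 forms. C9-C5 rises to a double bond. C8-C9 drops to a single bond, and C5-C4 drops to a single bond. N6-O1 drops to a single bond as well. At the saddle point the reacting atoms form a ring of six, and the path is the endo one.

How high should this be? The forecaster reasoned that the nitrogen-oxygen double bond is weak and polarized, so that the climb should be easier than with an all-carbon partner. It reasoned that the nitro group pulls density out of the diene, and that N6 would have to bond to the most depleted carbon, but it mistook C8 for that carbon: the nitro group draws π density mainly from C9 and C4. The forecaster concluded that this supposed mismatch would push the barrier somewhat above that of an unsubstituted diene. For the reaction energy the forecaster argued that two new single bonds should outweigh the double-bond character given up. It thought that the weak ring bond between N6 and O1 and the lost conjugation with the nitro group would take some of that back.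

Now I need a convention: barriers are counted from the separated molecules; unless something else is named they are given in electronic energy, in the gas phase, at ωB97M-V/def2-TZVP//B3LYP-D3(BJ)/def2-SVP. The calculation finds a barrier in electronic energy above the separated molecules at ωB97M-V/def2-TZVP//B3LYP-D3(BJ)/def2-SVP in the gas phase that comes to 14.6 kcal/mol. The blind forecast of 15.0 kcal/mol for the barrier in electronic energy above the separated molecules at ωB97M-V/def2-TZVP//B3LYP-D3(BJ)/def2-SVP in the gas phase was 0.4 kcal/mol too high, which counts as a hit. For the whole step I get a -34.9 kcal/mol reaction energy in electronic energy between the separate, relaxed molecules of the two sides at ωB97M-V/def2-TZVP//B3LYP-D3(BJ)/def2-SVP in the gas phase. On that second quantity, the blind forecast of -25.0 kcal/mol for the reaction energy in electronic energy between the separate, relaxed molecules of the two sides at ωB97M-V/def2-TZVP//B3LYP-D3(BJ)/def2-SVP in the gas phase was 9.9 kcal/mol too high.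

I move through the kinds of energy. Zero-point energy is the vibrational energy that a molecule keeps even in its lowest state. With it included, the saddle point stands at a barrier in electronic energy with zero-point energy above the separated molecules at ωB97M-V/def2-TZVP//B3LYP-D3(BJ)/def2-SVP in the gas phase that comes to 17.2 kcal/mol. The enthalpy step comes next: going from electronic energy to enthalpy at B3LYP-D3(BJ)/def2-SVP in the gas phase raises the barrier, counted from the separated molecules, by 1.4 kcal/mol. Then free energy: going from electronic energy to free energy (harmonic, 1 atm) at B3LYP-D3(BJ)/def2-SVP in the gas phase raises the barrier, counted from the separated molecules, by 15.8 kcal/mol. With the other treatment of the low modes I have a barrier in free energy (low modes after Grimme, 1 atm) above the separated molecules at ωB97M-V/def2-TZVP//B3LYP-D3(BJ)/def2-SVP in the gas phase that comes to 30.5 kcal/mol. After the change of standard state the computed value is a barrier in free energy (harmonic, 1 M) above the separated molecules at ωB97M-V/def2-TZVP//B3LYP-D3(BJ)/def2-SVP in the gas phase that comes to 28.5 kcal/mol.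

Last, the starting point of the count. The two partners can form a complex, and from there the optimised structures yield a barrier in electronic energy above the complex of the two partners at ωB97M-V/def2-TZVP//B3LYP-D3(BJ)/def2-SVP in the gas phase that comes to 16.3 kcal/mol.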